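The drawn step, `c1(c(F)cccc1F)C(NC(N(c1nnc(c[c:6]1)C)C[CH:1]=[CH2:7])=O)=O>>n1c2N(C[CH:1][CH2:7][c:6]2cc(n1)C)C(NC(=O)c1c(F)cccc1F)=O`, places the radical centre at C6, on a ring with two adjacent nitrogen atoms and a methyl group. The ring carbon next to C6 bears a nitrogen that carries both the allyl group and an acyl urea chain ending in a difluorobenzoyl ring. C7 is the terminal alkene carbon of the allyl group, and C1 is its internal partner. C7-C6 forms and closes a new ring. C7-C1 becomes single, and C1 carries the radical in the product. The reaction is a six-membered ring closure by an aryl radical onto an allyl group.

From the structures one would expect a small intrinsic barrier for an aryl sigma radical adding to an alkene. The electron-poor ring should make C6 slightly more electrophilic and should help a little. The short tether would have to twist for C7 to reach the in-plane radical orbital, and that twist should add to the electronic barrier. Freezing the allyl rotors should cost some free energy as well. The forecaster reasoned that the step would be clearly exergonic, with a strong sigma bond gained for a pi bond. The forecaster concluded that the transition state should come early, with the forming bond long and slightly compressed by the tether.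

The alkene in the calculation yields C7-C1 at 1.32 Å at the path's reactant end. The saddle structure then has C7-C6 at 2.30 Å at the saddle, beside C7-C1 measuring 1.35 Å at the saddle. The guess of 2.29 Å for C7-C6 lay 0.01 Å too short. The new ring shows C7-C6 of length 1.50 Å at the product end, with C7-C1 measuring 1.48 Å at the product end of the path.

Behind both geometries and energies stands a neural network potential named OrbMol v2. For the energies, numbers mean gas-phase free energy (298 K, 1 atm, low modes after Grimme), counted from the path's first minimum. The step has an 8.0 kcal/mol barrier. The blind guess of 9.5 kcal/mol for the barrier turned out 1.5 kcal/mol too high. The calculation adds a reaction energy of -35.8 kcal/mol between the path's two minima. The barrier is that of one initial conformer. The potential imitates ωB97M-V with def2-TZVPD.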